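On seeing `CC1(C)CCC[C@]2(C)[C@@H](CC/C=C(/C=O)CC=O)[C@@H]([CH:10]=[O:4])CC[C@@H]12.C/[CH:3]=[CH:11]/[N:8]1CCC[C@H]1[C:5](=O)[OH:9]>>CC1(C)CCC[C@]2(C)[C@@H](CC/C=C(/C=O)CC=O)[C@@H]([C@H:10]([OH:4])[C@@H:3](C)/[CH:11]=[N+:8]3/CCC[C@H]3[C:5](=O)[O-:9])CC[C@@H]12`, the forecaster reasoned that the carboxylic acid of the proline unit would serve as an internal acid. What happens here is an addition of a proline enamine to an aldehyde.

The substrate has two fused six-membered rings, and its side chain carries two further aldehyde groups that bear no labels. The aldehyde with C10 and O4 stands on a ring carbon. The propanal proline enamine has a five-membered ring. In this partner C3 carries a methyl group and is double-bonded to C11, which is bonded to N8, while H9 sits on O9 of the acid. Between the two sides C10-C3 and O4-H9 form and H9-O9 breaks. C11-C3 and C10-O4 each drop to a single bond, and N8-C11 turns into a double bond. The product as drawn has a positive charge on N8, a negative charge on O9 and a hydroxyl group on C10.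

The forecaster expected the nucleophilic carbon C3 to attack C10 while H9 moved from O9 to O4. It reasoned that nitrogen lone-pair donation would push electron density into C3. The aldehyde carbon was expected to be fairly electrophilic. The forecaster argued that proton transfer would keep charge separation low. Without that transfer, a naked alkoxide would develop. The forecaster judged that this alkoxide would be a stronger base than the carboxylate. The transfer of H9 should therefore be advanced at the transition state. The forecaster pictured H9 almost equidistant from the two oxygens, slightly closer to O4. The bond to O9 should be stretched beyond a normal hydroxyl length. The forecaster thought that efficient acid assistance would ease the step. It reasoned that the ordered geometry and the iminium charge would cost energy all the same. The forecaster assumed that the contact between the acid and O4 would need distortion. It guessed a barrier from that balance.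

OrbMol v2 (a neural network potential) gave the structures and energies. For all that comes next, gas-phase electronic energy is meant, measured from the complex of the two partners, if nothing else is said.

For this step the calculation yields a barrier of 17.4 kcal/mol. The blind forecast of 12.0 kcal/mol for the barrier turned out 5.4 kcal/mol too low. Next comes a reaction energy of 1.3 kcal/mol between the two end minima. The barrier is that of one initial conformer.

The geometry begins with the new carbon-carbon bond, where the optimised structures have C10-C3 at 1.95 Å in the transition structure and C10-C3 measuring 1.58 Å at the path's end. GFN2-xTB gave the bond orders, of Wiberg's kind. The enamine carbons and N8 show a C10-C3 bond order of 0.45 in the transition state, a C11-C3 bond order of 1.36 and an N8-C11 bond order of 1.40. The two carbon-oxygen bonds show a C10-O4 bond order of 1.41 and an O9-C5 bond order of 1.25. Around the proton stand an O4-H9 bond order of 0.20 and an H9-O9 bond order of 0.63.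

The distances to H9 are the remaining question. Toward the aldehyde oxygen the computed structures have an O4-H9 distance of 0.99 Å at the product end and O4-H9 measuring 1.42 Å in the transition state. The guess of 1.20 Å for O4-H9 was 0.22 Å too short. Toward the acid oxygen they have an H9-O9 separation of 0.98 Å at the reactant end and H9-O9 measuring 1.05 Å at the saddle point. Set side by side, H9-O9 at the saddle, 1.05 Å, is shorter than O4-H9, 1.42 Å. The blind guess of 1.22 Å for H9-O9 in the transition structure came out 0.17 Å too long. The potential imitates ωB97M-V/def2-TZVPD. The energy of the saddle point was lowered by three tenths of a kcal/mol, a correction fitted to DFT on steps of this kind.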